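How far has the saddle point of `C/[N:7]=[N+:6](\C)[N-:2]C(=O)C(F)(F)F.C/[CH:4]=[CH:1]/[N+](=O)[O-]>>C[N:7]1[N:6](C)[N:2](C(=O)C(F)(F)F)[C@@H:4](C)[C@@H:1]1[N+](=O)[O-]` come on its path, and where does that place the step among the steps of its class?

Two bonds form, N7-C1 and N2-C4, and none breaks. N7-N6 drops to a single bond, and C1-C4 drops to a single bond. As drawn, from left to right, this step is a 1,3-dipolar cycloaddition of an azimine to an alkene.

The azimine `C/[N:7]=[N+:6](\C)[N-:2]C(=O)C(F)(F)F` is a chain of three nitrogens. N7 is the end of the chain that has the double bond to N6, and it bears a methyl group. N6 is the middle atom; it carries the formal positive charge and bears a methyl group of its own. N2, the other end of the chain, carries the formal negative charge and bears a trifluoroacetyl group: a carbonyl carbon is bonded directly to N2, and that carbon holds a trifluoromethyl group. So the two ends of the chain carry different groups.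

The alkene `C/[CH:4]=[CH:1]/[N+](=O)[O-]` has one hydrogen on each of its two double-bonded carbons. C1 bears the nitro group, C4 bears a methyl group, and these two groups stand trans across the double bond as drawn.

The labels give the pairing. N7, the end with the methyl group, joins C1, the carbon with the nitro group. N2, the end with the trifluoroacetyl group, joins C4, the carbon with the methyl group.

The product `C[C@H:4]1[C@H:1]([N+](=O)[O-])[N:7](C)[N:6](C)[N:2]1C(=O)C(F)(F)F` is one molecule. Its ring has five atoms, three nitrogens and two carbons, and it is saturated. Around the ring run N7, N6, N2, C4 and C1, and C1 is joined back to N7. The formal charges on N6 and N2 are gone, and each of these ring nitrogens still bears its group from the azimine: methyl on N7, methyl on N6, trifluoroacetyl on N2. C1 keeps the nitro group and one hydrogen, C4 keeps the methyl group and one hydrogen, and both carbons are stereocentres as drawn.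

A path was followed from the saddle point down to both ends. The transition state has the exo shape, with the nitro group as the reference group.

At B3LYP-D3(BJ)/def2-SVP in the gas phase: electronic energies, counted from the complex of the two partners; a bond's progress is the share made of its change in Wiberg bond order between the path's two ends. 15.7 kcal/mol up to the saddle point, -25.6 kcal/mol from end to end of the path. The saddle point in numbers: N7-C1 2.21 Å (bond order 0.32) and N2-C4 2.02 Å (bond order 0.41). 38%: so far, on the mean, the two forming bonds have come at the saddle point; over 227 steps of the class, computed alike, the median is 38%, and the middle eight tenths run from 33% to 41%: this step lies inside that span. Cut in two at their median reaction energy, -29.2 kcal/mol, these steps part so: the more downhill half has its saddle points at a median of 37%, the other half at 39%: in this class the bonds have come less far at the saddle points of the more downhill steps; this step is of the less downhill half. Taken class by class, 167 classes computed alike: the classes' saddle points lie at a median of 26% in the third with the most downhill median reaction energies (-107.9 kcal/mol to -35.0 kcal/mol), 39% in the middle third, 51% in the third at the uphill end (-7.8 kcal/mol to +38.4 kcal/mol); this step's class, at -29.2 kcal/mol, belongs to the middle third; for related steps textbooks know this direction, the more downhill the earlier the saddle point, as the Hammond postulate. On a next step of this step's class allow for 5 points to either side of the class's median: eight of ten or more of its steps lie within that; less far the more downhill that next step is.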